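The bonds to be made and broken, named by their atom labels, are read from the reaction as drawn: `COC(=O)[C:4]1=[C:7](C(C)=O)[O:2][C:8](=[O:3])[C:6]1=[O:5]>>COC(=O)[C:4]([C:7](C(C)=O)=[O:2])=[C:6]=[O:5].[C-:8]#[O+:3]`. The step drawn here, read from left to right, is a loss of carbon monoxide from a furan-2,3-dione to an alpha-oxoketene. The reactant, `COC(=O)[C:4]1=[C:7](C(C)=O)[O:2][C:8](=[O:3])[C:6]1=[O:5]`, is a five-membered ring of four carbons and one oxygen. Going round it from the ring oxygen, O2 is bonded to C7 and to C8; C8 carries O3 as a carbonyl oxygen and is bonded to C6; C6 carries O5 as a second carbonyl oxygen and is bonded to C4; and C4 is joined back to C7 by the one carbon-carbon double bond of the ring.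

Two ring bonds break, O2-C8 and C8-C6, and no new bond forms. Both of the ring bonds at C8 are lost in this step. C8 departs with O3 as `[C-:8]#[O+:3]`. C8-O3, a double bond in the reactant, is drawn as a triple bond there, with a formal negative charge on C8 and a formal positive charge on O3.

What remains is the open chain `COC(=O)[C:4]([C:7](C(C)=O)=[O:2])=[C:6]=[O:5]`, which holds no ring. O2 stays on C7, and O2-C7 rises to a double bond. C7 is a ketone carbon in the product. C4-C7 drops to a single bond. C6-C4 rises to a double bond, and C4, C6 and O5 make up the ketene unit of the product.

Two further groups stand on the reacting atoms. C4 bears a methyl ester group, attached through its carbonyl carbon, and the group stays on C4 in the product. C7 bears an acetyl group, also attached through its carbonyl carbon, and that group stays on C7. In the reactant these two groups therefore stand on the two ends of the ring double bond. In the product the carbonyl at C7 and the acetyl carbonyl are directly bonded neighbours. C6 and C8 carry nothing beyond their oxygens.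

Counted from the minimum at the reactant end of the path, the energies are electronic, at B3LYP-D3(BJ)/def2-SVP in the gas phase; how far a bond has come is measured by the share made of its change in Wiberg bond order from end to end of the path. This step's barrier is 22.5 kcal/mol and its reaction energy +11.4 kcal/mol. The saddle point has O2-C8 at 2.07 Å (bond order 0.24) and C8-C6 at 2.05 Å (bond order 0.38). 65%: so far, on the mean, the two breaking bonds have come at the saddle point; over 158 steps of the class, computed alike, the median is 69%, and the middle eight tenths run from 65% to 74%: this step lies at the lower edge of that span. Of these steps the half with a reaction energy of +18.8 kcal/mol or under has its saddle points at a median of 67%, the other half at 72%: in this class the bonds have come less far at the saddle points of the less uphill steps; this step is of the less uphill half. Over 87 classes computed alike the classes' saddle points lie at a median of 27% in the most downhill third of the classes, by their median reaction energies (-107.9 kcal/mol to -31.5 kcal/mol), of 39% in the middle third and of 51% in the third at the uphill end (-9.5 kcal/mol to +39.7 kcal/mol); this step's class, at +18.8 kcal/mol, stands in the last third; for related steps textbooks know this direction, the more downhill the earlier the saddle point, as the Hammond postulate. In 78 of every 100 steps of this step's class the bond that stands in O2-C8's place is further along at the saddle point than the one in C8-C6's, in 0 the other way round; in 22 the two are level or no call can be made; in this step O2-C8 is the further along.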